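`Cl[C:9]([CH:7]=[CH2:3])=[CH2:5].N#C[C:1]#[CH:6]`

Notes to self, reading the structures first. The chlorine sits on C9, an inner carbon of the diene `[CH2:3]=[CH:7][C:9](=[CH2:5])Cl`, with C5 and C7 as its carbon neighbours. The cyano group sits on C1, one end of the triple bond in `[CH:6]#[C:1]C#N`, and C6 at the other end carries only hydrogen. The two methylene ends of the diene are C3 and C5. The step as drawn is `Cl[C:9]([CH:7]=[CH2:3])=[CH2:5].N#C[C:1]#[CH:6]>>N#C[C:1]1=[CH:6][CH2:3][CH:7]=[C:9](Cl)[CH2:5]1`. As drawn, from left to right, this step is a Diels-Alder reaction with an alkyne as the dienophile.

Two new bonds form, C3-C6 and C5-C1. The product `N#C[C:1]1=[CH:6][CH2:3][CH:7]=[C:9](Cl)[CH2:5]1` has a ring of six atoms. C7-C9 rises to a double bond. C3-C7 drops to a single bond, and C9-C5 drops to a single bond. C6-C1 is drawn triple on the left and double on the right. The chlorine stays on C9 and the cyano group stays on C1.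

The forecaster reasoned that the cyano group would pull electron density out of the alkyne and make it a good partner for the diene. It expected a cost from bending the linear alkyne at both ends and from holding the diene planar and cisoid. It thought the cyano group would still lower the barrier. The forecaster reasoned that the step would be strongly downhill because pi bonds would give way to two new carbon-carbon bonds. It expected slightly more energy released than for an unsubstituted pair because the conjugated cyano alkene in the product should be stabilized.

How high is the saddle point, then? Here the level is ωB97M-V/def2-TZVP//B3LYP-D3(BJ)/def2-SVP in the gas phase, energies are told in electronic energy and a barrier is measured from the separated molecules, save where something else is named. The calculation places the climb at a barrier of 20.5 kcal/mol above the separated molecules, in electronic energy at ωB97M-V/def2-TZVP//B3LYP-D3(BJ)/def2-SVP in the gas phase. The blind forecast of 22.0 kcal/mol for the barrier in electronic energy above the separated molecules at ωB97M-V/def2-TZVP//B3LYP-D3(BJ)/def2-SVP in the gas phase lies 1.5 kcal/mol over the calculated value and counts as a hit.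

The same saddle point carries other numbers, one for each kind of energy. Next on the ladder comes a barrier of 21.4 kcal/mol above the separated molecules, in electronic energy with zero-point energy at ωB97M-V/def2-TZVP//B3LYP-D3(BJ)/def2-SVP in the gas phase. Enthalpy is the following rung, with a barrier of 20.7 kcal/mol above the separated molecules, in enthalpy at ωB97M-V/def2-TZVP//B3LYP-D3(BJ)/def2-SVP in the gas phase. At B3LYP-D3(BJ)/def2-SVP in the gas phase, enthalpy in place of electronic energy moves the barrier, counted from the separated molecules, by 0.2 kcal/mol: the two values count as about the same. Free energy comes next, at a barrier of 32.3 kcal/mol above the separated molecules, in free energy (harmonic, 1 atm) at ωB97M-V/def2-TZVP//B3LYP-D3(BJ)/def2-SVP in the gas phase. At B3LYP-D3(BJ)/def2-SVP in the gas phase, free energy (harmonic, 1 atm) in place of electronic energy raises the barrier, counted from the separated molecules, by 11.8 kcal/mol.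

The treatment of low modes after Grimme places each vibration's entropy between that of a harmonic oscillator and that of a free rotor, closer to the rotor the softer the vibration, and keeps zero-point energy and enthalpy harmonic. With that treatment the figure is a barrier of 32.7 kcal/mol above the separated molecules, in free energy (low modes after Grimme, 1 atm) at ωB97M-V/def2-TZVP//B3LYP-D3(BJ)/def2-SVP in the gas phase. The standard state is the last switch, and it brings a barrier of 30.4 kcal/mol above the separated molecules, in free energy (harmonic, 1 M) at ωB97M-V/def2-TZVP//B3LYP-D3(BJ)/def2-SVP in the gas phase. Both switches at once bring a barrier of 30.8 kcal/mol above the separated molecules, in free energy (low modes after Grimme, 1 M) at ωB97M-V/def2-TZVP//B3LYP-D3(BJ)/def2-SVP in the gas phase.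

Now where the step leads. The path closes with a reaction energy of -67.9 kcal/mol between the minima at the two ends of the path, in electronic energy at ωB97M-V/def2-TZVP//B3LYP-D3(BJ)/def2-SVP in the gas phase. The same path also shows a reaction energy of -67.4 kcal/mol between the minima at the two ends of the path, in electronic energy at B3LYP-D3(BJ)/def2-SVP in the gas phase. A third count gives a reaction energy of -68.7 kcal/mol between the separate, relaxed molecules of the two sides, in electronic energy at ωB97M-V/def2-TZVP//B3LYP-D3(BJ)/def2-SVP in the gas phase. The blind forecast of -52.0 kcal/mol for the reaction energy in electronic energy between the separate, relaxed molecules of the two sides at ωB97M-V/def2-TZVP//B3LYP-D3(BJ)/def2-SVP in the gas phase lies 16.7 kcal/mol over the calculated value.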